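`CC(=O)/[C:6](C)=[S+:1]/[O-:3].FC(F)(F)[C:4]#[CH:9]`

Two bonds have to be made in this step, C6-C4 and O3-C9, and you can find both in the drawing: `CC(=O)/[C:6](C)=[S+:1]/[O-:3].FC(F)(F)[C:4]#[CH:9]>>CC(=O)[C@@:6]1(C)[S:1][O:3][CH:9]=[C:4]1C(F)(F)F`. And what has to give way? Look at C6-S1: it drops to a single bond. Now look at C4-C9: it is triple on the left and double on the right. No bond is drawn as breaking outright, so you are watching two molecules join.

Take stock of the atoms. On the left S1 carries the formal positive charge and O3 the negative one; on the right both are neutral. C6 keeps its methyl group and its acetyl group, C4 keeps the trifluoromethyl group, and C9 keeps its hydrogen. In the product, C6, S1, O3, C9 and C4 make a ring of five atoms.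

As drawn, from left to right, this step is a 1,3-dipolar cycloaddition of a sulfine (a thiocarbonyl oxide) to an alkyne. This sulfine has two forms, and this step starts from the one with the larger group on carbon across from the oxygen; its barrier and reaction energy count from that form alone.

What does the saddle point look like? Its reacting atoms form a ring of five atoms, and it is s-cis: the oxygen of the non-reacting carbonyl group on C6 lies on the same side of its bond to C6 as the double bond C6-S1.

Three questions stay open for you. How high is that saddle point? From which starting point do you count it? And what happens to the number when the same geometries go to another level of theory?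

Let us settle the terms of the count: here the level is ωB97M-V/def2-TZVP//B3LYP-D3(BJ)/def2-SVP in the gas phase, energies are told in electronic energy and a barrier is measured from the separated molecules, save where something else is named. How high, then? The calculation gives a barrier of 20.6 kcal/mol in electronic energy above the separated molecules at ωB97M-V/def2-TZVP//B3LYP-D3(BJ)/def2-SVP in the gas phase.

That is one zero. Is there another? Yes, and with it you have a barrier of 26.7 kcal/mol in electronic energy above the complex of the two partners at ωB97M-V/def2-TZVP//B3LYP-D3(BJ)/def2-SVP in the gas phase. Both numbers belong to one and the same saddle point. How far apart do the two zeros lie on the geometries' own level? Counted from the complex of the two partners the barrier in electronic energy at B3LYP-D3(BJ)/def2-SVP in the gas phase is 9.5 kcal/mol higher than counted from the separated molecules. The depth of the complex is no sharp number here: in a double-zeta basis close partners borrow each other's basis functions, and that lowers both the complex and the transition state by a few kcal/mol against the separated molecules.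

Now hold the geometries still and change only the level. What comes out? On the geometries optimised at B3LYP-D3(BJ)/def2-SVP, the saddle point's and those of the minima on both sides, the barrier in electronic energy above the separated molecules in the gas phase comes to 9.8 kcal/mol at B3LYP-D3(BJ)/def2-SVP, 9.8 kcal/mol at PBE0-D3(BJ)/def2-SVP, 17.9 kcal/mol at ωB97X-D/6-311+G(d,p), 14.7 kcal/mol at ωB97X-D/def2-SVP and 20.6 kcal/mol at ωB97M-V/def2-TZVP. Take them one at a time, against the level of the geometries. Set against B3LYP-D3(BJ)/def2-SVP, PBE0-D3(BJ)/def2-SVP//B3LYP-D3(BJ)/def2-SVP moves the barrier, counted from the separated molecules, by 0.0 kcal/mol: the two values count as about the same; both barriers are in electronic energy in the gas phase. What about the next one? Set against B3LYP-D3(BJ)/def2-SVP, ωB97X-D/def2-SVP//B3LYP-D3(BJ)/def2-SVP raises the barrier, counted from the separated molecules, by 4.9 kcal/mol; both barriers are in electronic energy in the gas phase. And the third? Set against B3LYP-D3(BJ)/def2-SVP, ωB97X-D/6-311+G(d,p)//B3LYP-D3(BJ)/def2-SVP raises the barrier, counted from the separated molecules, by 8.1 kcal/mol; both barriers are in electronic energy in the gas phase.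

Where does the step lead? You have reached the ring `CC(=O)[C@@]1(C)SOC=C1C(F)(F)F`. The path has a reaction energy that comes to -55.9 kcal/mol in electronic energy between the minima at the two ends of the path at B3LYP-D3(BJ)/def2-SVP in the gas phase. The step shows a reaction energy that comes to -48.4 kcal/mol in electronic energy between the minima at the two ends of the path at ωB97M-V/def2-TZVP//B3LYP-D3(BJ)/def2-SVP in the gas phase.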